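`O=[C:3]1[CH:1]=[C:9](Cl)[C@H:2]1Oc1ccccc1`

We have a four-membered ring on the board. C3 is the carbonyl carbon. C2, next to it, carries a phenoxy group through its oxygen. C9, the other neighbour of C2, carries the chlorine. C1 carries one hydrogen and sits between C3 and C9, joined to C9 by the ring double bond. Let us write the whole step down: `O=[C:3]1[CH:1]=[C:9](Cl)[C@H:2]1Oc1ccccc1>>O=[C:3]=[CH:1]/[C:9](Cl)=[CH:2]\Oc1ccccc1`.

The step drawn here, read from left to right, is an electrocyclic ring opening of a cyclobutenone to a vinylketene.

Reading the two sides against each other, C3-C2 breaks. C3-C1 rises to a double bond, C9-C2 rises to a double bond, and C1-C9 drops to a single bond.

The forecaster reasoned that a ring with this carbonyl should open considerably more easily than a plain cyclobutene. It argued that the ketene would be stabilized and that the phenoxy group on C2 would be the decisive group, pushing electrons into the breaking bond. It reasoned that the inward orientation of the phenoxy group would be disliked, and that this path should lie above the outward alternative. The forecaster pictured a transition state with the ring partly opened at an intermediate stretch of the breaking bond. It judged that the position would be central and that the path would run in one stage, through one transition state with no intermediate on the way.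

Before we walk the path, we fix our terms: what follows is electronic energy at B3LYP-D3(BJ)/def2-SVP in the gas phase wherever nothing else is named, with each barrier counted from the minimum at the reactant end of the path. By bond order is meant the Wiberg bond order in the IAO basis.

The bond to look at is C3-C2, and at 3% of the stretch of the path in which the bonds change the electronic energy at B3LYP-D3(BJ)/def2-SVP in the gas phase is 13.1 kcal/mol above the minimum at the reactant end of the path, with C3-C2 at 1.67 Å (bond order 0.82).

Where does the transition state lie? The transition state lies at 55% of the stretch of the path in which the bonds change. The blind forecast that the transition state would be central holds: judged by how far the bond changes have come, the transition state is central.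

The climb to that saddle point comes out as a barrier of 29.2 kcal/mol in electronic energy above the minimum at the reactant end of the path at B3LYP-D3(BJ)/def2-SVP in the gas phase. Beside it stands a barrier of 32.8 kcal/mol in electronic energy above the minimum at the reactant end of the path at ωB97M-V/def2-TZVP//B3LYP-D3(BJ)/def2-SVP in the gas phase. On the height, the blind forecast of 30.0 kcal/mol for the barrier in electronic energy above the minimum at the reactant end of the path at B3LYP-D3(BJ)/def2-SVP in the gas phase was 0.8 kcal/mol too high, which counts as a hit.

At the saddle point itself, C3-C2 is again the bond to read, and at 55% of the stretch of the path in which the bonds change the electronic energy at B3LYP-D3(BJ)/def2-SVP in the gas phase is 29.2 kcal/mol above the minimum at the reactant end of the path, with C3-C2 at 2.13 Å (bond order 0.39). The point at 55% of that stretch is not the path's end: its energy stands 35.7 kcal/mol above the minimum at the product end of the path. The calculation gives a reaction energy of -6.5 kcal/mol in electronic energy between the minima at the two ends of the path at B3LYP-D3(BJ)/def2-SVP in the gas phase. The blind forecast that the path would run in one stage holds: the path has a single stage.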